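`COC/[CH:6]=[CH:4]/[CH2:9][SiH3:1]>>COC[C@H:6]([CH:4]=[CH2:9])[SiH3:1]`

`c1ccc(/[CH:6]=[CH:4]/[CH2:9][SiH3:1])cc1>>c1ccc([C@H:6]([SiH3:1])[CH:4]=[CH2:9])cc1`

One class holds both reactions shown: taken from left to right as drawn, either one is a 1,3-silyl shift of an allylsilane.

Both reactions share one reacting chain of three carbons, C9, C4 and C6, and one silyl group, whose silicon is Si1. On the left-hand side of the methoxymethyl member and of the phenyl member stands an allylsilane: Si1 is bonded to the methylene carbon C9, C9 is singly bonded to C4, and C4 is doubly bonded to C6. On the right-hand side stands an isomer with Si1 on C6 and with C9 as the methylene end of a terminal alkene. Si1-C6 is the new bond, and Si1-C9 is lost. C9-C4 rises to a double bond, and C4-C6 drops to a single bond. C6 becomes a stereocentre carrying Si1, C4, a hydrogen and the varied group. That group is the one change between the two reactions. In the methoxymethyl member it is a methoxymethyl group, attached to C6 through its methylene carbon, with the oxygen on the next atom along. In the phenyl member it is a phenyl ring, attached to C6 through a ring carbon. On both sides the group stands directly on C6, an atom whose bonds change.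

Reaction energies are ranked with their signs, the more negative being the lower, and not ranked at 1.0 kcal/mol or less apart; in the solvent model no structure is relaxed again: reactants and products stand as optimised in the gas phase; neither the kind of energy nor the level changes: each number is an electronic reaction energy at B3LYP-D3(BJ)/def2-SVP; right-hand side less left-hand side, taken between the reactant and the product, each at its lowest located minimum: that is either member's reaction energy.

In the gas phase the reaction energy of the methoxymethyl member is 1.0 kcal/mol and that of the phenyl member 6.2 kcal/mol; the difference comes to 5.2 kcal/mol, and the lower value belongs to the methoxymethyl member.

In a conductor-like polarizable continuum model of acetonitrile the methoxymethyl member shows a reaction energy of 1.3 kcal/mol, the phenyl member one of 6.6 kcal/mol, so that the methoxymethyl member lies 5.3 kcal/mol lower.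

Subtracting the methoxymethyl member's reaction energy from the phenyl member's gives the energy of a formal exchange: the phenyl member's reaction forwards, the methoxymethyl member's backwards.

Between the gas phase and the conductor-like model of acetonitrile the shifts in reaction energy are +0.3 kcal/mol for the methoxymethyl member, +0.4 kcal/mol for the phenyl member; with its sign, the difference is +5.2 kcal/mol before and +5.3 kcal/mol after the change, 0.1 kcal/mol apart.

For 241 pairs from 183 reactions of the class, by size, reaction energies shift by 0.1 kcal/mol in the median and differences change by 0.2 kcal/mol; eight in ten differences change by no more than 0.5 kcal/mol; ranking is possible in the gas phase for 133 pairs: in the conductor-like model of acetonitrile the ranking comes out the same in 122, opposite in none, too close to call in 11; this pair is part of that count.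

For one more pair from the class, take the difference in the conductor-like model of acetonitrile to be its value in the gas phase: within 0.5 kcal/mol of that value eight times out of ten; the lower member stays the lower in 122 of 133 pairs that can be ranked; here the difference is no steadier than a single reaction energy, whose median shift is 0.1 kcal/mol against 0.2 kcal/mol; the 0.5 kcal/mol reflects how the differences scatter, not how accurate the continuum model is.

This pair's own difference changes by 0.1 kcal/mol between the two settings, within the rule's 0.5 kcal/mol; and the methoxymethyl member keeps the lower reaction energy from the gas phase to the conductor-like model of acetonitrile.

How often such an estimate holds was counted on some computed cases of the class; for further cases it may hold less often.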